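A: The forecaster saw the structures, the bonds that change, the level and the medium, but no number of the calculation. The step as drawn: `C(Nc1onc2c1ccc[n:2]2)C(=O)Nc1c(C#N)c2CCCCc2s1.[Cl:8][CH2:6]C(NC)=O>>C(Nc1onc2c1ccc[n+:2]2[CH2:6]C(NC)=O)C(=O)Nc1sc2CCCCc2c1C#N.[Cl-:8]`.

B: What changes between the two sides?

A: In kind, the step is an SN2 attack on an alkyl halide by the ring nitrogen of a pyridine-type ring. The N2-C6 bond forms and the C6-Cl8 bond breaks. Two neutral reactants give a cation and a chloride anion.

B: What did the forecaster make of that charge separation?

A: The forecaster reasoned that only the attraction within the ion pair would pay for it. It expected a product-like transition state with a strongly stretched carbon-chlorine bond.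

B: And the nucleophile?

A: The forecaster judged N2 a fairly poor nucleophile. It reasoned that the fused isoxazole ring would withdraw electron density. It thought the neighbouring ring nitrogen would add some repulsion. The amino group on the isoxazole ring was expected to offset only part of this.

B: What about the other partner?

A: The forecaster thought the adjacent amide carbonyl would activate C6. It expected the amide hydrogen to stabilise the growing negative charge on the departing chloride. That should lower the barrier compared with a simple alkyl chloride, the forecaster reasoned.

B: Where did this leave the forecast?

A: The forecaster concluded with one barrier and with one length for each changing bond. It pictured the forming bond as clearly longer than its final value, and it pictured the late transition state as somewhat eased by the chloride stabilisation.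

B: Now the calculation. What stands behind its numbers?

A: Both energies and geometries stem from OrbMol v2, a neural network potential. The measure is gas-phase free energy (low modes treated after Grimme, 298 K, 1 atm), from the complex of the two partners, except where stated.

B: How high is the step?

A: The calculation puts it at a barrier of 37.7 kcal/mol. The blind forecast of 27.0 kcal/mol for the barrier lies 10.7 kcal/mol under the calculated value. The barrier comes from a single starting conformer.

B: And how far have the two bonds changed?

A: GFN2-xTB provided the Wiberg bond orders and the charges. The computed structure shows an N2-C6 bond order of 0.50 in the transition state and a C6-Cl8 bond order of 0.35.

B: Take the distances, nitrogen to carbon for a start.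

A: For N2-C6 the computation shows N2-C6 measuring 1.48 Å at the path's product end and an N2-C6 distance of 1.86 Å at the transition state. The forecast of 2.00 Å for N2-C6 is 0.14 Å longer than the calculated value.

B: And the bond to chlorine?

A: Computed geometries give C6-Cl8 of length 1.79 Å at the path's reactant end and a C6-Cl8 distance of 2.42 Å in the transition state. The forecast of 2.35 Å for C6-Cl8 is 0.07 Å shorter than the calculated value. The potential imitates ωB97M-V with def2-TZVPD.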